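How close can someone who reads only the structures come to the barrier and the transition state of this step?

Let us start with what the forecaster could see, and what it could not. It had the drawn reaction and the list of bonds that change: `Br[C:9]#[N+:6][O-:8].C[C:1](Oc1ccccc1)=[CH2:2]>>C[C@@:1]1(Oc2ccccc2)[O:8][N:6]=[C:9](Br)[CH2:2]1`. It had no number of the calculation, neither a length nor an energy.

As drawn, from left to right, this step is a 1,3-dipolar cycloaddition of a nitrile oxide to an alkene.

Partner A is `[O-:8][N+:6]#[C:9]Br`, which bears N6, O8 and C9, and partner B is `[CH2:2]=[C:1](C)Oc1ccccc1`, which bears C1 and C2. Read the drawing slowly. In partner A, C9 carries the bromine and is triply bonded to N6, and N6 carries O8, with the formal positive charge on N6 and the formal negative charge on O8. In partner B, C1 carries a methyl group and a phenoxy group, and C2 is the methylene end of the double bond. Two bonds form, C9-C2 and O8-C1. In the product, C1, O8, N6, C9 and C2 make a ring of five atoms, with the bromine still on C9, a double bond between C9 and N6, and the C1-C2 double bond now a single bond.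

From there the forecaster reasoned in orbitals. The forecaster reasoned that the phenoxy oxygen on C1 would raise the occupied orbital of the alkene and put its largest coefficient on C2. It expected the bromine on C9 to lower the empty orbital of the dipole, whose largest coefficient should sit on C9. The pairing of C9 with C2 should then be the main interaction. The forecaster thought that C9-C2 would do the main work and that O8-C1 would stay a long, weak contact at the more substituted carbon. The forecaster judged that so good a match in a strongly exothermic reaction would bring the transition state early, with both new bonds still long. The forecaster reasoned that the free-energy barrier would be an electronic part for the matched pair plus a further part for the entropy lost when two molecules come together.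

Now to the saddle point, and first to the distances. The optimised structure has C9-C2 at 2.25 Å at the transition state. The forecast of 2.15 Å for C9-C2 turned out 0.10 Å too short, which counts as a hit. The oxygen-carbon contact stands at O8-C1 at 2.71 Å. The forecast of 2.50 Å for O8-C1 turned out 0.21 Å too short. For scale, the finished ring has C9-C2 at 1.50 Å at the product end of the path and O8-C1 at 1.46 Å.

Next, how much bonding is there at that point? Charges are IAO charges and bond orders are Wiberg bond orders in the IAO basis, at B3LYP-D3(BJ)/def2-SVP. The saddle point carries C9-C2 with a bond order of 0.25 at the transition state and O8-C1 with a bond order of 0.11. The bonds already present stand at C9-N6 with a bond order of 2.10, C2-C1 with a bond order of 1.60 and O8-N6 with a bond order of 1.39. C9-C2 has made 25% of its change in bond order, and O8-C1 has made 12% of its change in bond order. The two forming bonds have made 19% of their change in bond order on average. The blind forecast that the transition state would be early holds: the saddle point is early.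

For the energies, unless something else is named, an energy here is a free energy (harmonic, 1 atm) at ωB97M-V/def2-TZVP on geometries from B3LYP-D3(BJ)/def2-SVP in the gas phase and a barrier is counted from the separated molecules. The overall step comes to a -45.2 kcal/mol reaction energy at ωB97M-V/def2-TZVP//B3LYP-D3(BJ)/def2-SVP in the gas phase, in free energy (harmonic, 1 atm), between the separate, relaxed molecules of the two sides. Split by partner, the 13.5 kcal/mol of electronic energy to distort partner A, the 3.3 kcal/mol of electronic energy to distort partner B and the electronic interaction energy of -14.1 kcal/mol between them add up to the barrier of 2.7 kcal/mol in electronic energy above the separated molecules at B3LYP-D3(BJ)/def2-SVP in the gas phase. Level after level on the same structures (the saddle point and the minima on both sides, from B3LYP-D3(BJ)/def2-SVP), the barrier in free energy (harmonic, 1 atm) above the separated molecules in the gas phase reads 15.5 kcal/mol at B3LYP-D3(BJ)/def2-SVP, 13.0 kcal/mol at B3LYP-D3(BJ)/6-31G(d), 18.0 kcal/mol at B3LYP-D3(BJ)/def2-TZVP, 19.6 kcal/mol at M06-2X/6-31G(d) and 21.8 kcal/mol at ωB97M-V/def2-TZVP. The blind forecast of 20.0 kcal/mol for the barrier in free energy (harmonic, 1 atm) above the separated molecules at ωB97M-V/def2-TZVP//B3LYP-D3(BJ)/def2-SVP in the gas phase turned out 1.8 kcal/mol too low, which counts as a hit.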